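`FC(F)(F)[C:4]([CH:9]=[C:1]=[O:3])=[O:10].FC(F)(F)[C:5](C(F)(F)F)=[O:8]`

Bonds to make: O10-C5 and C1-O8, with none to break outright, in `FC(F)(F)[C:4]([CH:9]=[C:1]=[O:3])=[O:10].FC(F)(F)[C:5](C(F)(F)F)=[O:8]>>FC(F)(F)[C:4]1=[CH:9][C:1](=[O:3])[O:8][C:5](C(F)(F)F)(C(F)(F)F)[O:10]1`. As drawn, from left to right, this step is a [4+2] cycloaddition of an alpha-oxoketene with a carbonyl compound to a 1,3-dioxin-4-one. The left side holds two molecules. One is the ketene `[O:3]=[C:1]=[CH:9][C:4](=[O:10])C(F)(F)F`. Its C1 is the cumulated carbon, double-bonded to both O3 and C9. C9 carries the molecule's one hydrogen and links C1 to C4. C4 is a ketone carbon, double-bonded to O10 and bearing a trifluoromethyl group. The other molecule is hexafluoroacetone, `[O:8]=[C:5](C(F)(F)F)C(F)(F)F`, whose carbonyl carbon C5 is double-bonded to O8 and bears two trifluoromethyl groups. The right side is one molecule, `[O:3]=[C:1]1[CH:9]=[C:4](C(F)(F)F)[O:10][C:5](C(F)(F)F)(C(F)(F)F)[O:8]1`. It contains a six-membered ring of four carbons and two oxygens. Read from the trifluoromethyl-bearing carbon, the ring runs C4, C9, C1, O8, C5, O10 and closes back on C4. The new bond O10-C5 ties the ketone oxygen of the ketene to the carbonyl carbon of its partner. The new bond C1-O8 ties the partner's oxygen to the cumulated carbon. C5-O8 drops to a single bond, and O10-C4 drops to a single bond. C9-C1 drops to a single bond, and C4-C9 rises to a double bond. On the product side, C5 bears O8, O10 and its two trifluoromethyl groups, an acetal-type carbon with no hydrogen on it. C1 bears O3 as a carbonyl oxygen, with O8 as its ring oxygen, the arrangement of an ester carbon. C4 is an alkene carbon with O10 and a trifluoromethyl group on it. Electronic energies in the gas phase are used throughout; by reaction energy is meant the difference between the separate, relaxed molecules of the two sides; both levels are run on one set of geometries, from B3LYP-D3(BJ)/def2-SVP. From B3LYP-D3(BJ)/def2-SVP to B3LYP-D3(BJ)/def2-TZVP this step's reaction energy goes from -32.2 kcal/mol to -22.4 kcal/mol: a shift of +9.8 kcal/mol. Within the class, over 473 counted steps, shifts run from +6.4 kcal/mol to +9.2 kcal/mol in eight cases of ten, with a median of +7.6 kcal/mol; among those counted, this step lies over that span. For a further step of this class, add 7.6 kcal/mol to the value at B3LYP-D3(BJ)/def2-SVP, and the result estimates its reaction energy at B3LYP-D3(BJ)/def2-TZVP, with a margin of 1.6 kcal/mol (how far the span above reaches from its median); the margin tells how well the one level can stand in for the other in this class, not how accurate either is. On this step: -32.2 kcal/mol plus 7.6 kcal/mol gives -24.6 kcal/mol; at B3LYP-D3(BJ)/def2-TZVP the calculation gives -22.4 kcal/mol, a gap of 2.2 kcal/mol, outside the margin. With the geometries unchanged, a better level, ωB97M-V/def2-TZVP, gives this step a reaction energy of -29.8 kcal/mol.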